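`Cl[C:5]#[N+:2][O-:4].[CH2:7]=[S:6]`

One position varies in this series, the group on C5, and six groups are tried there: chloro, bromo, trifluoromethyl, vinyl, methyl and hydrogen. The chloro member shows the reaction as drawn: `Cl[C:5]#[N+:2][O-:4].[CH2:7]=[S:6]>>Cl[C:5]1=[N:2][O:4][CH2:7][S:6]1`. Every member meets the same partner, `[CH2:7]=[S:6]`, whose methylene end, C7, is double-bonded to the sulfur atom S6. The other reactant is a chain of three atoms, C5, N2 and O4, with a triple bond between C5 and N2, a formal positive charge on N2 and a formal negative charge on O4.

Two bonds form in every member: C5-S6 and O4-C7. C5-N2 drops to a double bond, and S6-C7 drops to a single bond. The formal charges are gone in the product as drawn, `Cl[C:5]1=[N:2][O:4][CH2:7][S:6]1`, where C5, N2, O4, C7 and S6 stand in a ring of five atoms. At the transition state the reacting atoms of all six members likewise form a ring of five atoms.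

What differs sits directly on C5, one of the two atoms of the chain that take up a new bond, at the opposite end of the chain from O4. Drawn side by side, the members fall into three sets by the atom attached to C5. In the chloro and bromo members, `[O-:4][N+:2]#[C:5]Cl` and `[O-:4][N+:2]#[C:5]Br`, a halogen stands there. In the trifluoromethyl, vinyl and methyl members, `[O-:4][N+:2]#[C:5]C(F)(F)F`, `C=C[C:5]#[N+:2][O-:4]` and `C[C:5]#[N+:2][O-:4]`, that atom is a carbon, bearing three fluorines in the trifluoromethyl member, a double bond to a further carbon in the vinyl member and three hydrogens in the methyl member. The hydrogen member, `[CH:5]#[N+:2][O-:4]`, carries a hydrogen on C5. The ring and the atoms that take up the new bonds are shared by all six, and the group alone separates them. How high is the barrier for each group, and which other quantity changes from member to member along with it?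

Turning to energies, barriers are counted from the separated molecules; unless something else is named they are given in electronic energy, in the gas phase, at ωB97M-V/def2-TZVP//B3LYP-D3(BJ)/def2-SVP. Starting with the two members that have a halogen on C5, the barrier in electronic energy above the separated molecules at ωB97M-V/def2-TZVP//B3LYP-D3(BJ)/def2-SVP in the gas phase for the chloro member, -0.1 kcal/mol, and that for the bromo member, 0.9 kcal/mol, are about the same. The vinyl and methyl groups form a pair of their own: the barrier in electronic energy above the separated molecules at ωB97M-V/def2-TZVP//B3LYP-D3(BJ)/def2-SVP in the gas phase for the vinyl member, 1.0 kcal/mol, and that for the methyl member, 0.9 kcal/mol, are about the same. The two remaining members come from different sets as drawn: the highest barriers in electronic energy above the separated molecules at ωB97M-V/def2-TZVP//B3LYP-D3(BJ)/def2-SVP in the gas phase in the series are about the same: 3.4 kcal/mol for the hydrogen member and 2.8 kcal/mol for the trifluoromethyl member. The spread over the whole series comes to a range of 3.5 kcal/mol between the lowest and the highest value of the barrier in electronic energy above the separated molecules at ωB97M-V/def2-TZVP//B3LYP-D3(BJ)/def2-SVP in the gas phase in the series.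

The two new bonds are the next matter. Bond orders are Wiberg bond orders in the IAO basis and charges are IAO charges, at B3LYP-D3(BJ)/def2-SVP. Where on the path does the saddle point stand? The transition state is early in all six members. How far has each new bond come, and does one stand ahead of the other? C5-S6 has made 17% of its change in bond order at the transition state of the chloro member, and O4-C7 has made 16% of its change in bond order. Beside these values stand those of the bromo group: C5-S6 has made 19% of its change in bond order at the transition state of the bromo member, and O4-C7 has made 18% of its change in bond order. C5-S6 and O4-C7 are about equally far along at the transition state of the chloro member, and at the transition state of the bromo member, C5-S6 and O4-C7 are about equally far along. The vinyl and methyl pair comes next: at the transition state of the vinyl member, C5-S6 and O4-C7 are about equally far along, and O4-C7 and C5-S6 are about equally far along at the transition state of the methyl member. Two members remain. C5-S6 has made 25% of its change in bond order at the transition state of the hydrogen member, and O4-C7 has made 22% of its change in bond order. C5-S6 has made 23% of its change in bond order at the transition state of the trifluoromethyl member, and O4-C7 has made 20% of its change in bond order.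

Charges come next. The group stands on C5. The first charge to ask about is the one on that atom. What charge does C5 carry at the reactant end of the path, group by group? In rising order of the charge on C5 at the reactant end of the path: the hydrogen member, -0.18 e, and the bromo member, -0.16 e, about the same; the chloro member, -0.09 e, and the trifluoromethyl member, -0.07 e, about the same; the methyl member, 0.01 e, and the vinyl member, 0.01 e, about the same. Across the series the barrier in electronic energy above the separated molecules at ωB97M-V/def2-TZVP//B3LYP-D3(BJ)/def2-SVP in the gas phase shows no usable straight-line relation with the charge on C5 at the reactant end of the path. What charge does the same atom carry at the transition state? In rising order of the charge on C5 at the transition state: the hydrogen member, -0.13 e, and the bromo member, -0.12 e, about the same; the chloro member, -0.06 e, and the trifluoromethyl member, -0.04 e, about the same; the vinyl member, 0.05 e, and the methyl member, 0.06 e, about the same. Does the charge on C5 at the transition state go along with the barrier?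

Among the six members, in five of the seven pairs that differ in both, the lower barrier in electronic energy above the separated molecules at ωB97M-V/def2-TZVP//B3LYP-D3(BJ)/def2-SVP in the gas phase goes with the more positive charge on C5 at the transition state, in the other two with the more negative: the two do not go one way together; in two further pairs the barrier differs though that charge does not.

S6 is the atom that joins C5 in the new ring. What charge does S6 carry at the transition state? In rising order of the charge on S6 at the transition state: the methyl member, -0.07 e, and the vinyl member, -0.06 e, about the same; the bromo member, -0.03 e, and the chloro member, -0.03 e, and the hydrogen member, -0.02 e, about the same; the trifluoromethyl member, 0.01 e. Does the charge on S6 at the transition state go along with the barrier?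

Among the six members, in six of the seven pairs that differ in both, the lower barrier in electronic energy above the separated molecules at ωB97M-V/def2-TZVP//B3LYP-D3(BJ)/def2-SVP in the gas phase goes with the more negative charge on S6 at the transition state, in the other one with the more positive; in two further pairs the barrier differs though that charge does not.

One quantity remains, and it compares the separate molecules of the two sides of the reaction as drawn. The two members with a halogen on C5 come out with a reaction energy for the chloro member of -59.0 kcal/mol in electronic energy between the separate, relaxed molecules of the two sides at ωB97M-V/def2-TZVP//B3LYP-D3(BJ)/def2-SVP in the gas phase and a reaction energy for the bromo member of -56.3 kcal/mol in electronic energy between the separate, relaxed molecules of the two sides at ωB97M-V/def2-TZVP//B3LYP-D3(BJ)/def2-SVP in the gas phase. The set with a carbon on C5 gives a reaction energy for the trifluoromethyl member of -54.5 kcal/mol in electronic energy between the separate, relaxed molecules of the two sides at ωB97M-V/def2-TZVP//B3LYP-D3(BJ)/def2-SVP in the gas phase, a reaction energy for the vinyl member of -51.1 kcal/mol in electronic energy between the separate, relaxed molecules of the two sides at ωB97M-V/def2-TZVP//B3LYP-D3(BJ)/def2-SVP in the gas phase and a reaction energy for the methyl member of -50.2 kcal/mol in electronic energy between the separate, relaxed molecules of the two sides at ωB97M-V/def2-TZVP//B3LYP-D3(BJ)/def2-SVP in the gas phase. The hydrogen group gives a reaction energy for the hydrogen member of -49.9 kcal/mol in electronic energy between the separate, relaxed molecules of the two sides at ωB97M-V/def2-TZVP//B3LYP-D3(BJ)/def2-SVP in the gas phase. Does the reaction energy go along with the barrier here?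

Among the six members, in six of the eight pairs that differ in both, the lower barrier in electronic energy above the separated molecules at ωB97M-V/def2-TZVP//B3LYP-D3(BJ)/def2-SVP in the gas phase goes with the lower reaction energy between the separate, relaxed molecules of the two sides, in the other two with the higher; in one further pair the barrier differs though the reaction energy does not.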